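A: Start with `C=[C:7]1[CH-:3][CH2:6][N@@H+:5]1C`. It is a four-membered ring of N5, C6, C3 and C7. N5 is an ammonium centre bearing a methyl group and a hydrogen. C3 is a carbanion carrying one hydrogen, and it sits between the methylene C6 and C7. C7 holds a methylene group outside the ring through a double bond.

B: So the two formal charges stand across the ring from each other, with C6 and C7 as the bridges. And the product?

A: `C=[C:7]([CH:3]=[CH2:6])[NH:5]C`, an open chain with no formal charges. N5 keeps its methyl group, its hydrogen and its link to C7. N5-C6 breaks, and that opens the ring. C3-C6 rises to a double bond.

B: One bond broken, none formed, then. Before any energy, what is the convention?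

A: For everything that comes next, the level is B3LYP-D3(BJ)/def2-SVP in the gas phase and the energies are given in electronic energy, unless something else is named; a barrier is counted from the minimum at the reactant end of the path.

B: How high is the saddle point for the ring opening where the geometries were optimised?

A: The calculation finds an 8.6 kcal/mol barrier in electronic energy above the minimum at the reactant end of the path at B3LYP-D3(BJ)/def2-SVP in the gas phase.

B: And what does the opening give back?

A: The two ends of the path are separated by a -57.1 kcal/mol reaction energy in electronic energy between the minima at the two ends of the path at B3LYP-D3(BJ)/def2-SVP in the gas phase.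

B: Now single points on those same optimised structures. What comes out once the dispersion term is left off?

A: That single point yields an 8.5 kcal/mol barrier in electronic energy above the minimum at the reactant end of the path at B3LYP/def2-SVP//B3LYP-D3(BJ)/def2-SVP in the gas phase. As for the shift, going from B3LYP-D3(BJ)/def2-SVP to B3LYP/def2-SVP//B3LYP-D3(BJ)/def2-SVP, in electronic energy in the gas phase, moves the barrier, counted from the minimum at the reactant end of the path, by 0.1 kcal/mol, which counts as about the same.

B: The reaction energy there?

A: It comes out as a -57.6 kcal/mol reaction energy in electronic energy between the minima at the two ends of the path at B3LYP/def2-SVP//B3LYP-D3(BJ)/def2-SVP in the gas phase.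

B: Then the remaining level. What is the barrier there?

A: Here the result is a 12.1 kcal/mol barrier in electronic energy above the minimum at the reactant end of the path at M06-2X/def2-TZVP//B3LYP-D3(BJ)/def2-SVP in the gas phase.

B: And the reaction energy?

A: The computed value is a -54.9 kcal/mol reaction energy in electronic energy between the minima at the two ends of the path at M06-2X/def2-TZVP//B3LYP-D3(BJ)/def2-SVP in the gas phase.

B: Which way is the barrier's shift against the geometry's own level, and by how much?

A: On that point, going from B3LYP-D3(BJ)/def2-SVP to M06-2X/def2-TZVP//B3LYP-D3(BJ)/def2-SVP, in electronic energy in the gas phase, raises the barrier, counted from the minimum at the reactant end of the path, by 3.4 kcal/mol.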